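`O=[C:8]1[O:7][CH2:9][CH:2]=[CH:4][C@@H:3]1Cc1ccccc1>>O=[C:8]=[O:7].c1ccc(C/[CH:3]=[CH:4]/[CH:2]=[CH2:9])cc1`

`O=[C:8]1[O:7][CH2:9][CH:2]=[CH:4][C@H:3]1c1ccco1>>O=[C:8]=[O:7].c1coc(/[CH:3]=[CH:4]/[CH:2]=[CH2:9])c1`

The two reactions shown share their class: either one, taken from left to right as drawn, is a retro-hetero-Diels-Alder loss of carbon dioxide from a 3,6-dihydro-2-pyranone to a diene.

Same in the benzyl member and the 2-furyl member: the left-hand side is one molecule, a six-membered ring of C8, O7, C9, C2, C4 and C3, with C8 a carbonyl carbon and C4-C2 a ring double bond. The right-hand side is two molecules each time: carbon dioxide, built from C8, O7 and the carbonyl oxygen, and an open-chain diene running C3, C4, C2, C9. Two bonds are gone, C3-C8 and C9-O7, which cuts the ring in two places. No new pair of atoms gets connected; the rest is bond type. C3-C4 rises to a double bond, C2-C9 rises to a double bond, O7-C8 rises to a double bond, and C4-C2 drops to a single bond.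

The one changed group hangs on C3. In the benzyl member a methylene carbon links a phenyl ring to C3; in the 2-furyl member a furan ring carbon is bonded straight to C3. On the left-hand side the group therefore sits on an atom whose bonds change, at one end of the breaking C3-C8 bond. On the right-hand side it is on C3 again, now a terminal carbon of the diene, with the bare methylene end C9 at the opposite terminus.

For both members the reaction energy is taken between the separate, relaxed molecules of the two sides, right-hand side less left-hand side; a difference of 1.0 kcal/mol or less is too close to call; above that, the lower reaction energy is the more negative or less positive one; the reaction energies compared are electronic ones, for the gas phase; the same structures, those optimised at B3LYP-D3(BJ)/def2-SVP, are used at both levels.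

At B3LYP-D3(BJ)/def2-SVP the reaction energy of the benzyl member is 0.2 kcal/mol and that of the 2-furyl member -8.0 kcal/mol, so that the 2-furyl member lies 8.2 kcal/mol lower.

The benzyl member has a reaction energy of -6.4 kcal/mol at B3LYP-D3(BJ)/def2-TZVP, the 2-furyl member one of -14.4 kcal/mol; the two differ by 8.0 kcal/mol, with the 2-furyl member the lower.

Run the 2-furyl member's reaction forwards and the benzyl member's backwards, on paper: the energy of that exchange is the 2-furyl member's reaction energy less the benzyl member's.

Putting B3LYP-D3(BJ)/def2-TZVP in place of B3LYP-D3(BJ)/def2-SVP shifts the benzyl member's reaction energy by -6.6 kcal/mol and the 2-furyl member's by -6.4 kcal/mol; that takes the difference from -8.2 kcal/mol to -8.0 kcal/mol: a change of 0.2 kcal/mol.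

In this class, where 387 pairs of 306 reactions are counted, a pair's difference changes by a median of 0.3 kcal/mol, against 6.6 kcal/mol for a reaction energy alone, both as sizes; in eight pairs out of ten the change is 0.8 kcal/mol or less; a lower member can be named at B3LYP-D3(BJ)/def2-SVP in 285 pairs: at B3LYP-D3(BJ)/def2-TZVP the same member is lower in 259, the other in none, and the call is too close in 26; this pair is part of that count.

Looking ahead to the next pair of this class, the difference at B3LYP-D3(BJ)/def2-SVP serves as the estimate at B3LYP-D3(BJ)/def2-TZVP, to within 0.8 kcal/mol eight times out of ten; in 259 of the 285 ranked pairs the lower member stays the same; the 0.3 kcal/mol of a difference compares with 6.6 kcal/mol for a reaction energy on its own: at least double; agreement between the two settings is counted; the accuracy of either level is a separate matter.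

For this pair the rule is off by 0.2 kcal/mol, a miss within the 0.8 kcal/mol that covers eight pairs in ten; and the 2-furyl member keeps the lower reaction energy from B3LYP-D3(BJ)/def2-SVP to B3LYP-D3(BJ)/def2-TZVP.

How often such an estimate holds was counted on some computed cases of the class; for further cases it may hold less often.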